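Look at what sits on the reacting atoms in `Fc1ccccc1[C:7]#[N+:2][S-:9].CS[C:5]#[CH:4]>>CS[c:5]1[c:7](-c2ccccc2F)[n:2][s:9][cH:4]1`. The left-hand partner is a nitrile sulfide, a chain of three atoms: C7 is triple-bonded to N2, and S9 hangs off N2 at the open end. N2 carries the formal plus charge and S9 the formal minus charge. C7 carries a phenyl ring, and that ring has a fluorine on the carbon next to the point of attachment. S9 carries no substituent at all.

The right-hand partner is a terminal alkyne. C5 carries a methylthio group, joined through its sulfur, and C4 carries a hydrogen. So the two ends of this triple bond are different, and the two ends of the three-atom chain are different as well: carbon at one, sulfur at the other. Two ways of joining them can be drawn, and the reaction as written pairs C7 with C5 and S9 with C4. Neither the fluorine nor the methyl group is bonded directly to a reacting atom. No bond in the phenyl ring changes, and the methylthio group stays as drawn.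

C7-C5 forms and S9-C4 forms in the same step. The ring of the product holds five atoms: three carbons, one nitrogen and one sulfur. It is an isothiazole. Neither triple bond remains as a triple bond in that drawing. The methylthio group and the fluorinated phenyl ring stand on adjacent ring carbons, and the alkyne's hydrogen stays on the carbon beside the ring sulfur.

How high is the climb to these two new bonds?

No structure was relaxed in a solvent: each number there rests on single points at the gas-phase geometries and is set against the gas phase; energies are electronic, at B3LYP-D3(BJ)/def2-SVP, the barrier counted from the complex of the two partners; 0.5 kcal/mol or less counts as about the same. The calculation finds a barrier of 14.6 kcal/mol in the gas phase for this step. The saddle point in question is the one that joins C7 to C5 and S9 to C4. The conductor-like model raises the barrier by 0.7 kcal/mol in acetonitrile and raises it by 0.3 kcal/mol in toluene: the second counts as about the same as in the gas phase. SMD raises the barrier by 0.7 kcal/mol in acetonitrile and raises it by 0.5 kcal/mol in toluene: the second counts as about the same as in the gas phase. The conductor-like model and SMD lie within 0.5 kcal/mol of each other in the barrier, for each solvent. Charges are IAO charges. The labelled atoms are, as drawn, the nitrile carbon C7, its nitrogen N2, the terminal sulfur S9 and the alkyne carbons C5 and C4; the new bonds C7-C5 and S9-C4 form, while C7-N2 and C5-C4 lose bond order. Signs aside, the labelled atoms bear about as much charge at the transition state as at the reactant end of the path. In every 100 steps computed alike whose labelled atoms bear about as much charge, signs aside, at the transition state, acetonitrile in the conductor-like model lowers the barrier in 48, raises it in 17 and leaves it about the same in 35: this step belongs to the 17 with the higher barrier; in SMD acetonitrile raises this step's barrier.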